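`F[Si:5](F)(F)[CH2:9]/[CH:8]=[CH:3]/c1cccnc1>>F[Si:5](F)(F)[C@@H:3](c1cccnc1)[CH:8]=[CH2:9]`

`Fc1ccccc1/[CH:3]=[CH:8]/[CH2:9][Si:5](F)(F)F>>Fc1ccccc1[C@H:3]([CH:8]=[CH2:9])[Si:5](F)(F)F`

As drawn, from left to right, either reaction is a 1,3-silyl shift of an allylsilane.

The 3-pyridyl member and the 2-fluorophenyl member share one reacting frame: a three-carbon chain of C9, C8 and C3, in which C9 is a methylene carbon bearing the silicon atom Si5 with its three fluorines, and C8 and C3 are joined by a double bond. In both reactions Si5-C3 forms and Si5-C9 breaks, and the silicon thereby passes from one end of the chain to the other. C8-C3 drops to a single bond, and C9-C8 rises to a double bond. The one group that is changed stands on C3, the atom that gains the bond to silicon. In the 3-pyridyl member this group is a six-membered ring containing one nitrogen, attached at a ring carbon meta to that nitrogen. In the 2-fluorophenyl member it is a benzene ring with a fluorine on the ring carbon ortho to the point of attachment. The products are allylsilanes too: C3 now bears a hydrogen, the ring, the trifluorosilyl group and a vinyl group built from C8 and C9, and it is a stereocentre as drawn.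

No structure is optimised anew for either level: the geometries are those of B3LYP-D3(BJ)/def2-SVP; every barrier below is an electronic energy in the gas phase; gaps of 1.0 kcal/mol or less are left uncalled; for either member a barrier is the height above the reactant at its lowest located minimum.

The 3-pyridyl member comes to a barrier of 49.6 kcal/mol at B3LYP/def2-SVP, the 2-fluorophenyl member to one of 47.6 kcal/mol; between the two lies a gap of 2.0 kcal/mol, the 2-fluorophenyl member being the lower.

At B3LYP-D3(BJ)/def2-SVP the calculation gives 47.6 kcal/mol for the 3-pyridyl member and 45.4 kcal/mol for the 2-fluorophenyl member; the gap is 2.2 kcal/mol, and the lower barrier is the 2-fluorophenyl member's.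

The 3-pyridyl member's barrier moves by -2.0 kcal/mol from B3LYP/def2-SVP to B3LYP-D3(BJ)/def2-SVP, the 2-fluorophenyl member's by -2.2 kcal/mol; taken as the 2-fluorophenyl member's barrier less the 3-pyridyl member's, the gap is -2.0 kcal/mol at B3LYP/def2-SVP and -2.2 kcal/mol at B3LYP-D3(BJ)/def2-SVP, a move of 0.2 kcal/mol.

With 245 pairs of 186 reactions of this class counted, barriers move by 2.0 kcal/mol in the median, gaps by 0.4 kcal/mol, each taken without its sign; in eight of ten pairs the gap moves by 0.8 kcal/mol at most; 158 of the pairs have a gap that is called at B3LYP/def2-SVP: at B3LYP-D3(BJ)/def2-SVP the order is kept in 145 of these, turned round in none and too close to call in 13; this pair is among those counted.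

When a further pair of the class is taken up, the gap at B3LYP/def2-SVP carries over to B3LYP-D3(BJ)/def2-SVP as it is, within 0.8 kcal/mol in eight cases of ten; the barriers themselves move at least twice as far: 2.0 kcal/mol in the median against 0.4 kcal/mol; none of these numbers says how accurate either level is.

This pair's gap moves by 0.2 kcal/mol, within the allowance of 0.8 kcal/mol; and the order stands: the lower barrier is the 2-fluorophenyl member's at B3LYP/def2-SVP and at B3LYP-D3(BJ)/def2-SVP.

How often such an estimate holds was counted on some computed cases of the class; for further cases it may hold less often.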